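Around the reacting atoms of `C=[CH:4][N:5](N)[CH:8](O)[NH:6]C>>N/[N:5]=[CH:8]/O.C=[CH:4][NH:6]C` the drawing shows a vinyl group on N5, attached through C4, an amino group on the same nitrogen, a hydroxyl group and a hydrogen on C8, and a methyl group and a hydrogen on N6. The steps classed with this one are steps that start from one molecule, taken from a public data set and computed anew; they share one pattern of bonds with it: a carbon-nitrogen bond forms, two carbon-nitrogen bonds break and a carbon-nitrogen single bond becomes a double bond. Membership goes by the changing bonds and by which of them share an atom, not by what else the molecule bears; the largest member has 10 non-hydrogen atoms.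

The reactant is one open-chain molecule with no charges drawn on it. C8 is joined to N5, N6 and an oxygen, three heteroatoms on a single carbon. N5 is bonded to C4, C8 and the amino nitrogen, and it carries no hydrogen. Four bonds change, all among C4, N5, C8 and N6. N6-C4 forms and N5-C4 breaks, so the vinyl group passes from one nitrogen to the other. C8-N6 breaks and C8-N5 rises to a double bond. At the saddle point the reacting atoms C4, N5, C8 and N6 form a ring of four atoms. The product side holds two molecules. In `N/[N:5]=[CH:8]/O`, N5 bears the amino group and a double bond to C8, and C8 bears the hydroxyl group and its hydrogen. In `C=[CH:4][NH:6]C`, N6 bears the vinyl group, the methyl group and a hydrogen.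

Counted from the minimum at the reactant end of the path: electronic energies, gas phase, geometries from B3LYP-D3(BJ)/def2-SVP throughout. The barrier of this step: 70.1 kcal/mol at B3LYP-D3(BJ)/def2-SVP; 67.9 kcal/mol at ωB97M-V/def2-TZVP; the move, -2.2 kcal/mol. For that change the class's median is +0.1 kcal/mol over 162 steps computed alike; eight of ten lie between -2.4 kcal/mol and +4.5 kcal/mol; this step lies inside that span. A small median move, +0.1 kcal/mol: the allowance is what to mind; what carries over to a next step computed alike is the barrier at B3LYP-D3(BJ)/def2-SVP plus the class's median, with an allowance of 4.4 kcal/mol, as an estimate of the barrier at ωB97M-V/def2-TZVP: in the class itself that held for eight of ten or more of the steps. With nothing added this step's barriers at B3LYP-D3(BJ)/def2-SVP and at ωB97M-V/def2-TZVP lie 2.2 kcal/mol apart; with the median added the sum reads 70.2 kcal/mol and misses by 2.3 kcal/mol: within the allowance; for this one step adding the median widens the miss. The 162 steps counted include this step.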